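A: We start at the reactant end of the path. The step as drawn is `N#C[C@H]1[C@H](C(F)(F)F)[C@@H:1]2[C:9](=O)[O:3][C@H:5]1[CH:2]=[CH:4]2>>O=[C:9]=[O:3].N#C[C@H]1[C@H](C(F)(F)F)[CH:1]=[CH:4][CH:2]=[CH:5]1`.

B: What do we call it?

A: The step drawn here, read from left to right, is a retro-Diels-Alder loss of carbon dioxide from the bicyclic adduct of a 2-pyrone and an alkene.

B: Walk me through the reactant, atom by atom.

A: C1 and C5 are joined by three bridges. One runs through C9 and O3, and C9 also carries the carbonyl oxygen. A second runs through C4 and C2, which share a double bond. The third holds two carbons: the one bonded to C5 bears the cyano group, and the one bonded to C1 bears the trifluoromethyl group.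

B: And the other side of the arrow?

A: There stand carbon dioxide, `O=[C:9]=[O:3]`, which holds C9 and O3, and the ring `N#C[C@@H]1C=CC=C[C@H]1C(F)(F)F`, which keeps the cyano and trifluoromethyl groups.

B: Which bonds have to go?

A: Two bonds break: C1-C9 and C5-O3. As drawn, C1-C4 rises to a double bond, and C2-C5 rises to a double bond. O3-C9 rises to a double bond as well, and C4-C2 drops to a single bond.

B: How do we count what comes next?

A: For the energies, unless something else is named, barriers are counted from the minimum at the reactant end of the path and given in electronic energy, in the gas phase, at B3LYP-D3(BJ)/def2-SVP. By bond order is meant the Wiberg bond order in the IAO basis.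

B: Then take C1-C9 and C5-O3 on the path.

A: At those two bonds, 26% into the stretch of the path in which the bonds change, the electronic energy at B3LYP-D3(BJ)/def2-SVP in the gas phase stands at 25.0 kcal/mol above the minimum at the reactant end of the path; C1-C9 is 1.59 Å long (bond order 0.85), C5-O3 is 1.91 Å long (0.63).

B: Where does the transition state lie?

A: The transition state lies at 51% of the stretch of the path in which the bonds change. The calculation puts its height at a 34.5 kcal/mol barrier in electronic energy above the minimum at the reactant end of the path at B3LYP-D3(BJ)/def2-SVP in the gas phase. Beside it stands a 41.6 kcal/mol barrier in electronic energy above the minimum at the reactant end of the path at ωB97M-V/def2-TZVP//B3LYP-D3(BJ)/def2-SVP in the gas phase.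

B: Is that transition state early or late?

A: Early or late is judged here by the bond orders: on average the two breaking bonds have come 54% of their way at the transition state (early under 40%, late over 60%), which makes it central; the place on the way, in per cent of the stretch, is a second measure.

B: Do C1-C9 and C5-O3 break together, or one after the other?

A: Along the path C1-C9 lags behind C5-O3. By position, C5-O3 is half changed at 40% of the stretch of the path in which the bonds change, and C1-C9 is half changed at 58% of that stretch. Along the path the bonds change in one stage.

B: Now look again at C9 and O3, the two atoms leaving C1 and C5.

A: Looking at those atoms, 97% into the stretch of the path in which the bonds change, the electronic energy at B3LYP-D3(BJ)/def2-SVP in the gas phase stands at 12.9 kcal/mol above the minimum at the reactant end of the path; C1-C9 is 2.36 Å long (bond order 0.09), C5-O3 is 2.44 Å long (0.03). At 97% of that stretch the path is not yet at its end: the energy there lies 22.3 kcal/mol above the minimum at the product end of the path. The calculation gives a reaction energy that comes to -9.4 kcal/mol in electronic energy between the minima at the two ends of the path at B3LYP-D3(BJ)/def2-SVP in the gas phase.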